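`C[C@H:8]1[CH:6]=[C:4](Oc2ccccc2)[O:9]1`

A methyl group sits on C8 and a phenoxy group sits on C4 in the structures of `C[C@H:8]1[CH:6]=[C:4](Oc2ccccc2)[O:9]1>>C/[CH:8]=[CH:6]/[C:4](Oc1ccccc1)=[O:9]`. Between these two carbons stands C6, which carries one hydrogen. The reactant is a four-membered ring made of one oxygen atom and three carbon atoms. O9 links C4 and C8 in that ring, and C4 and C6 are joined by the double bond as drawn. In the product the four-membered ring is gone, the phenoxy group still stands on C4, and the methyl group still stands on C8. As drawn, from left to right, this step is a four-electron ring opening of a 2H-oxete. O9-C8 breaks. O9-C4 rises to a double bond, C6-C8 rises to a double bond, and C4-C6 drops to a single bond.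

How high is the saddle point that separates these two structures? What becomes of that height when the kind of energy changes, and what becomes of it when another level is applied to the same geometries? Unless something else is named, an energy here is an electronic energy at ωB97M-V/def2-TZVP on geometries from B3LYP-D3(BJ)/def2-SVP in the gas phase, and a barrier is counted from the reactant at its lowest located minimum. The bare electronic energy is the starting point, and the calculation gives a barrier in electronic energy above the reactant at its lowest located minimum at ωB97M-V/def2-TZVP//B3LYP-D3(BJ)/def2-SVP in the gas phase that comes to 20.1 kcal/mol. Zero-point energy enters next, with a barrier in electronic energy with zero-point energy above the reactant at its lowest located minimum at ωB97M-V/def2-TZVP//B3LYP-D3(BJ)/def2-SVP in the gas phase that comes to 18.3 kcal/mol. Enthalpy then brings a barrier in enthalpy above the reactant at its lowest located minimum at ωB97M-V/def2-TZVP//B3LYP-D3(BJ)/def2-SVP in the gas phase that comes to 18.5 kcal/mol. The free energy comes to a barrier in free energy (harmonic, 1 atm) above the reactant at its lowest located minimum at ωB97M-V/def2-TZVP//B3LYP-D3(BJ)/def2-SVP in the gas phase that comes to 17.7 kcal/mol. Another treatment of the low modes yields a barrier in free energy (low modes after Grimme, 1 atm) above the reactant at its lowest located minimum at ωB97M-V/def2-TZVP//B3LYP-D3(BJ)/def2-SVP in the gas phase that comes to 17.9 kcal/mol.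

The standard state of a free energy is the reference concentration or pressure at which every species is counted, and for a dissolved species it is a fixed concentration. Referred to that state, the harmonic treatment yields a barrier in free energy (harmonic, 1 M) above the reactant at its lowest located minimum at ωB97M-V/def2-TZVP//B3LYP-D3(BJ)/def2-SVP in the gas phase that comes to 17.7 kcal/mol. The treatment after Grimme yields a barrier in free energy (low modes after Grimme, 1 M) above the reactant at its lowest located minimum at ωB97M-V/def2-TZVP//B3LYP-D3(BJ)/def2-SVP in the gas phase that comes to 17.9 kcal/mol. The same comparison can also be made with the method that produced the geometries. Going from electronic energy to electronic energy with zero-point energy at B3LYP-D3(BJ)/def2-SVP in the gas phase lowers the barrier, counted from the reactant at its lowest located minimum, by 1.9 kcal/mol. Going from electronic energy to enthalpy at B3LYP-D3(BJ)/def2-SVP in the gas phase lowers the barrier, counted from the reactant at its lowest located minimum, by 1.6 kcal/mol. Going from electronic energy to free energy (harmonic, 1 atm) at B3LYP-D3(BJ)/def2-SVP in the gas phase lowers the barrier, counted from the reactant at its lowest located minimum, by 2.4 kcal/mol.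

The structures can now stay fixed while the method for the electronic energy changes. For this one saddle point, the barrier in electronic energy above the reactant at its lowest located minimum in the gas phase, always with the saddle point and the minima on both sides as optimised at B3LYP-D3(BJ)/def2-SVP, comes to 17.5 kcal/mol at B3LYP-D3(BJ)/def2-SVP, 17.1 kcal/mol at B3LYP/6-31G(d), 19.9 kcal/mol at ωB97X-D/6-311+G(d,p) and 20.1 kcal/mol at ωB97M-V/def2-TZVP. Going from B3LYP-D3(BJ)/def2-SVP to B3LYP/6-31G(d)//B3LYP-D3(BJ)/def2-SVP, in electronic energy in the gas phase, moves the barrier, counted from the reactant at its lowest located minimum, by 0.4 kcal/mol, which counts as about the same. Going from B3LYP-D3(BJ)/def2-SVP to ωB97X-D/6-311+G(d,p)//B3LYP-D3(BJ)/def2-SVP, in electronic energy in the gas phase, raises the barrier, counted from the reactant at its lowest located minimum, by 2.4 kcal/mol.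

Where does the step lead? The path has a reaction energy of -42.0 kcal/mol in electronic energy between the minima at the two ends of the path at B3LYP-D3(BJ)/def2-SVP in the gas phase. The step has a reaction energy of -37.7 kcal/mol in electronic energy between the minima at the two ends of the path at ωB97M-V/def2-TZVP//B3LYP-D3(BJ)/def2-SVP in the gas phase.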